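Question: for the cycloaddition `Br[c:3]1o[cH:9][cH:5][cH:6]1.NC(=O)[CH:7]=[CH2:1]>>NC(=O)[C@@H:7]1[C@H:9]2O[C@:3](Br)([CH:6]=[CH:5]2)[CH2:1]1`, what does "the barrier" mean, and which numbers can carry that name for one and the same saddle point?

Answer. The bonds change within a ring of six reacting atoms: C3, C6, C5 and C9 of the bromofuran `Br[c:3]1[cH:6][cH:5][cH:9]o1`, and C7 and C1 of the amide `[CH2:1]=[CH:7]C(N)=O`. C3-C1 forms and C9-C7 forms. C3-C6 drops to a single bond, C5-C9 drops to a single bond, and C1-C7 drops to a single bond, while C6-C5 rises to a double bond. C3 carries the bromine, C7 carries the amide group, and the ring oxygen becomes the bridge of the bicyclic product `NC(=O)[C@H]1C[C@@]2(Br)C=C[C@@H]1O2`. The transition state is endo, with the amide carbonyl group s-cis to the reacting C1-C7 double bond. How high does this saddle point lie, and how does the answer depend on the kind of energy and on the level of theory?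

A convention comes before any number: the level is ωB97M-V/def2-TZVP//B3LYP-D3(BJ)/def2-SVP in the gas phase and the energies are given in electronic energy, unless something else is named; a barrier is counted from the separated molecules. Under that convention the calculation gives a barrier of 17.2 kcal/mol in electronic energy above the separated molecules at ωB97M-V/def2-TZVP//B3LYP-D3(BJ)/def2-SVP in the gas phase.

Now the kind of energy is varied, one correction at a time. With the vibrational ground state included, the same saddle point has a barrier of 18.5 kcal/mol in electronic energy with zero-point energy above the separated molecules at ωB97M-V/def2-TZVP//B3LYP-D3(BJ)/def2-SVP in the gas phase. The enthalpy of activation is the enthalpy of the transition state reckoned against that of the starting molecules, which means the electronic energy with zero-point and thermal terms included. As for its effect, going from electronic energy to enthalpy at B3LYP-D3(BJ)/def2-SVP in the gas phase moves the barrier, counted from the separated molecules, by 0.6 kcal/mol, which counts as about the same. The free energy is the next kind, and going from electronic energy to free energy (harmonic, 1 atm) at B3LYP-D3(BJ)/def2-SVP in the gas phase raises the barrier, counted from the separated molecules, by 14.6 kcal/mol. This leads to a barrier of 31.8 kcal/mol in free energy (harmonic, 1 atm) above the separated molecules at ωB97M-V/def2-TZVP//B3LYP-D3(BJ)/def2-SVP in the gas phase. With the other standard state, the computed value is a barrier of 29.9 kcal/mol in free energy (harmonic, 1 M) above the separated molecules at ωB97M-V/def2-TZVP//B3LYP-D3(BJ)/def2-SVP in the gas phase. The low vibrational modes can also be treated differently, and the saddle point then shows a barrier of 32.3 kcal/mol in free energy (low modes after Grimme, 1 atm) above the separated molecules at ωB97M-V/def2-TZVP//B3LYP-D3(BJ)/def2-SVP in the gas phase. Both changes applied at once yield a barrier of 30.5 kcal/mol in free energy (low modes after Grimme, 1 M) above the separated molecules at ωB97M-V/def2-TZVP//B3LYP-D3(BJ)/def2-SVP in the gas phase.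

Finally the level of theory is varied while the geometries stay fixed: with the saddle point and the minima on both sides kept as optimised at B3LYP-D3(BJ)/def2-SVP, the barrier in electronic energy above the separated molecules in the gas phase comes to 13.9 kcal/mol at B3LYP-D3(BJ)/def2-SVP, 13.7 kcal/mol at M06-2X/6-31G(d), 19.9 kcal/mol at ωB97X-D/def2-TZVP and 17.2 kcal/mol at ωB97M-V/def2-TZVP. Against the level of the geometry itself, going from B3LYP-D3(BJ)/def2-SVP to M06-2X/6-31G(d)//B3LYP-D3(BJ)/def2-SVP, in electronic energy in the gas phase, moves the barrier, counted from the separated molecules, by 0.2 kcal/mol, which counts as about the same. For the other functional compared in this way, going from B3LYP-D3(BJ)/def2-SVP to ωB97X-D/def2-TZVP//B3LYP-D3(BJ)/def2-SVP, in electronic energy in the gas phase, raises the barrier, counted from the separated molecules, by 6.0 kcal/mol.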